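Put yourself in the forecaster's seat. You can see the two structures, the bonds that change, the level and the medium, and you cannot see a single number from the calculation. Here is the step as drawn: `C/[N:2]=[N+:6](\C)[N-:7]C(=O)C(F)(F)F.C1C[CH:5]=[CH:8]O1>>C[N:2]1[N:6](C)[N:7](C(=O)C(F)(F)F)[C@@H:8]2OCC[C@H:5]12`. As drawn, from left to right, this step is a 1,3-dipolar cycloaddition of an azimine to an alkene. Partner A is `C/[N:2]=[N+:6](\C)[N-:7]C(=O)C(F)(F)F`, which bears N2, N6 and N7, and partner B is `[CH:5]1=[CH:8]OCC1`, which bears C5 and C8.

Read the drawing with me. N2 carries a methyl group and is double-bonded to N6, which carries the second methyl group. N7 carries the trifluoroacetyl group and a formal negative charge, and N6 bears a formal positive one. Partner B is a ring of five atoms. In it, C8 is joined to the ring oxygen, and C5 is joined to a ring methylene. What has to happen? N2-C5 forms, N7-C8 forms, and N2-N6 and C5-C8 each drop to a single bond. The product as drawn holds two fused rings of five atoms each.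

What would you make of that? The forecaster reasoned that the trifluoroacetyl group would drain charge from N7 into the carbonyl. It reasoned that N2 would be the electrophilic end of the dipole. The ring oxygen was expected to push electron density onto C5, and C8 should be the carbon best able to bear positive charge once bonding began. The forecaster concluded that N2-C5 would be short at the transition state, and it expected N7-C8 to be considerably longer. The forecaster thought the transition state would be central once the two forming bonds were averaged. And how high is the climb? The forecaster assumed an entropic cost for bringing the two partners into one ordered transition state, and it reasoned that the push-pull polarity would keep the barrier from being higher.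

Now go to the saddle point and take the forming bonds one at a time. The optimised structure has N2-C5 measuring 2.06 Å at the transition state. The forecast of 2.05 Å for N2-C5 is 0.01 Å shorter than the calculated value and counts as a hit. And the bond at the acylated nitrogen? In the same structure you find N7-C8 measuring 2.23 Å. The forecast of 2.50 Å for N7-C8 is 0.27 Å longer than the calculated value.

How far have the bonds come at that point? The charges are IAO charges and the bond orders are of Wiberg's kind, in the IAO basis, at B3LYP-D3(BJ)/def2-SVP. The two forming bonds show N2-C5 with a bond order of 0.45 at the transition state and N7-C8 with a bond order of 0.28. The two bonds drawn double in the partners show N2-N6 with a bond order of 1.31 and C5-C8 with a bond order of 1.36. N2-C5 stands at 44% of its change in bond order, and N7-C8 stands at 29% of its change in bond order. On average the two forming bonds stand at 37% of their change in bond order. The blind forecast that the transition state would be central does not hold: this is an early transition state. Does the path stop anywhere on the way? The path runs in one stage, with a synchronicity of 0.79 at the transition state.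

Which way does charge move by then? Partner B has given up 0.21 e of charge at the transition state, and partner A has taken up 0.21 e of charge at the transition state. Set the frontier orbitals beside that, and the gap from the HOMO of partner A to the LUMO of partner B at B3LYP-D3(BJ)/def2-SVP, 7.9 eV, is larger than the gap from the HOMO of partner B to the LUMO of partner A at B3LYP-D3(BJ)/def2-SVP, 3.0 eV.

Last comes the energy. Barriers are counted from the complex of the two partners; unless something else is named they are given in free energy (low modes after Grimme, 1 M), in the gas phase, at ωB97M-V/def2-TZVP//B3LYP-D3(BJ)/def2-SVP. What does it cost to bend the two partners into shape? The electronic distortion energy of partner A at B3LYP-D3(BJ)/def2-SVP in the gas phase, 10.1 kcal/mol, and that of partner B, 9.7 kcal/mol, are about the same. The 10.1 kcal/mol of electronic energy to distort partner A, the 9.7 kcal/mol of electronic energy to distort partner B and the electronic interaction energy of -16.8 kcal/mol between them add up to the barrier of 3.0 kcal/mol in electronic energy above the separated molecules at B3LYP-D3(BJ)/def2-SVP in the gas phase. For the climb out of the complex, the calculation arrives at a barrier of 23.9 kcal/mol in free energy (low modes after Grimme, 1 M) above the complex of the two partners at ωB97M-V/def2-TZVP//B3LYP-D3(BJ)/def2-SVP in the gas phase. The blind forecast of 22.0 kcal/mol for the barrier in free energy (low modes after Grimme, 1 M) above the complex of the two partners at ωB97M-V/def2-TZVP//B3LYP-D3(BJ)/def2-SVP in the gas phase lies 1.9 kcal/mol under the calculated value and counts as a hit. The path computed for this step runs through the endo saddle point.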